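`[CH3:6][OH:1].CCC[C@@H](C)[CH:8]=[O:5]`

The bonds to account for are H6-C8, H1-O5, H6-C6 and O1-H1, and the reaction as drawn carries all of them: `[CH3:6][OH:1].CCC[C@@H](C)[CH:8]=[O:5]>>[CH2:6]=[O:1].CCC[C@@H](C)[CH2:8][OH:5]`. The step drawn here, read from left to right, is an uncatalysed transfer of two hydrogens from an alcohol to a carbonyl group.

Two bonds break, H6-C6 and O1-H1, and both belong to the alcohol, methanol, `[CH3:6][OH:1]`. Two bonds form, H6-C8 and H1-O5, and both end on the aldehyde, `CCC[C@@H](C)[CH:8]=[O:5]`. So H6 moves from carbon to carbon, from C6 to C8, and H1 moves from oxygen to oxygen, from O1 to O5. Two further bonds stay in place and change their order: C6-O1 rises to a double bond, and C8-O5 drops to a single bond. The methanol leaves as formaldehyde, `C=O`, and the aldehyde leaves as its alcohol, `CCC[C@@H](C)CO`. Each side of the arrow therefore holds one alcohol and one carbonyl compound.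

Now the groups at the reacting atoms. On the methanol, C6 bears O1 and three hydrogens, H6 among them, and it carries no carbon group at all. The two hydrogens that remain on C6 are the two hydrogens of the formaldehyde. O1 bears C6 and H1 and nothing else.

On the aldehyde, C8 bears O5, one hydrogen of its own and one carbon group. The carbon of that group, right next to C8, is branched: it bears a methyl group, a propyl group and a hydrogen, and it is a stereocentre. That stereocentre is drawn the same way on both sides of the arrow, and none of its bonds stands among those that change. In the product, C8 bears two hydrogens, the former H6 being one of them, along with O5 and the same branched carbon, and O5 bears the former H1. The aldehyde end has become a primary alcohol end, with the methyl and propyl groups in their old places.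

Energies are electronic, at B3LYP-D3(BJ)/def2-SVP in the gas phase, counted from the complex of the two partners; how far a bond has come means the share made of its change in Wiberg bond order between the path's two ends. The step has a barrier of 33.7 kcal/mol and a reaction energy of +9.6 kcal/mol. At the saddle point H6-C8 measures 1.34 Å (bond order 0.46), H1-O5 measures 1.17 Å (bond order 0.46), H6-C6 measures 1.34 Å (bond order 0.47) and O1-H1 measures 1.22 Å (bond order 0.41). At the saddle point the four forming and breaking bonds have come 51% of their way on the mean; its class, 125 steps computed alike, has a median of 51%, with eight of ten from 48% to 53%: this step lies inside that span. Cut in two at their median reaction energy, +6.0 kcal/mol, these steps part so: the less uphill half has its saddle points at a median of 50%, the other half at 52%: in this class the bonds have come less far at the saddle points of the less uphill steps; this step is of the more uphill half. Three classes, computed alike and ordered by their median reaction energies, each with that median and, behind it, the median of how far the bonds have come at its saddle points: 231 steps of the kind a 1,3-dipolar cycloaddition of a nitrone to an alkyne: -43.2 kcal/mol, 31%; 185 steps of the kind a 4 pi electrocyclic ring closure of a pentadienyl cation: -20.9 kcal/mol, 29%; this step's own class, 125 steps: +6.0 kcal/mol, 51%. Eight of ten or more of the steps of this step's class keep within 3 points of its median; allow for as much on a next step of the class; less far the less uphill that next step is.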